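The question is how the bonds change along the step `CC(=O)[c:2]1nc[cH:6][n:9][n:4]1.CCOC(=O)C[C:1]#[CH:5]>>CCOC(=O)C[c:1]1[c:2](C(C)=O)nc[cH:6][cH:5]1.[N:9]#[N:4]`, and where on that way the transition state lies.

The answer starts from the drawing. The structure `CC(=O)[c:2]1nc[cH:6][n:9][n:4]1` is a six-membered ring with three nitrogen atoms and one acetyl group. C2 carries that acetyl group and stands between N4 and the third ring nitrogen. C6 carries a hydrogen and stands between N9 and an unlabelled ring carbon, while N4 and N9 are bonded to each other. In `[CH:5]#[C:1]CC(=O)OCC`, C1 and C5 are the two ends of the triple bond: C1 carries the methylene group of the ethyl ester, and C5 carries a hydrogen. The ring of `CCOC(=O)C[c:1]1[cH:5][cH:6]cn[c:2]1C(C)=O` again has six members, one of them nitrogen. In that product C1 is bonded to C2, which still carries the acetyl group, and C5 is bonded to C6. N4 and N9 appear as `[N:9]#[N:4]`. Two bonds must therefore form, C2-C1 and C6-C5, and two must break, C2-N4 and N9-C6.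

The step drawn here, read from left to right, is a Diels-Alder reaction of a triazine or pyridazine with an alkyne in which dinitrogen leaves in the same kinetic step. From the saddle point the path followed at this level leads down to the aromatic ring and dinitrogen and passes the bicyclic adduct's geometry without stopping at a minimum.

The level is B3LYP-D3(BJ)/def2-SVP in the gas phase, the energies are given in electronic energy and a barrier is counted from the complex of the two partners, unless something else is named. By bond order is meant the Wiberg bond order in the IAO basis.

Where does the transition state lie? The transition state comes at 18% of the stretch of the path in which the bonds change. How high is the barrier there? The calculation gives a 26.1 kcal/mol barrier at B3LYP-D3(BJ)/def2-SVP in the gas phase, in electronic energy, above the complex of the two partners. Right beside it stands a 27.8 kcal/mol barrier at ωB97M-V/def2-TZVP//B3LYP-D3(BJ)/def2-SVP in the gas phase, in electronic energy, above the complex of the two partners. The atoms to look at here are C1 and C2 on one side and C5 and C6 on the other: the point at 18% of the stretch of the path in which the bonds change has an electronic energy at B3LYP-D3(BJ)/def2-SVP in the gas phase of 26.1 kcal/mol above the complex of the two partners, with 2.43 Å for C2-C1 (bond order 0.25), 2.00 Å for C6-C5 (0.44), 1.38 Å for C2-N4 (1.23), 1.39 Å for N9-C6 (1.21).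

How far have the four bonds come at the transition state? The four forming and breaking bonds have made 20% of their change in bond order at the transition state, on average: by that measure (under 40% early, over 60% late) it is early; where it lies on the way, in per cent of the stretch, is another measure. Which of C6-C5 and C2-N4 has come further there? C6-C5 is further along than C2-N4 at the transition state.

Do the four bonds change together or one after the other? Along the path C2-C1 changes before C2-N4, and along the path C6-C5 changes before N9-C6. For the two breaking bonds the computed path has a clear answer: along the path C2-N4 and N9-C6 change together. Where do C2-N4 and N9-C6 reach the middle of their change? C2-N4 reaches half of its change at 65% of the stretch of the path in which the bonds change, and N9-C6 reaches half of its change at 66% of that stretch. And the two new bonds, C2-C1 and C6-C5? C2-C1 reaches half of its change at 39% of that stretch, and C6-C5 reaches half of its change at 28% of that stretch. The path runs in two stages through a single transition state, with no minimum between them.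

Then the bonds to watch are C2-N4 and N9-C6, the links that tie N4 and N9 to the ring: the point at 76% of the stretch of the path in which the bonds change has an electronic energy at B3LYP-D3(BJ)/def2-SVP in the gas phase of 31.6 kcal/mol below the complex of the two partners, with 1.47 Å for C2-C1 (bond order 1.12), 1.45 Å for C6-C5 (1.18), 1.88 Å for C2-N4 (0.43), 1.84 Å for N9-C6 (0.47).

The path goes on beyond the point at 76% of that stretch: the energy there is still 66.1 kcal/mol above the minimum at the product end of the path. The step has a reaction energy of -97.7 kcal/mol at B3LYP-D3(BJ)/def2-SVP in the gas phase, in electronic energy, between the minima at the two ends of the path.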